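Step to work through, for my own later reference: `COc1cc2c([c:3]c1OC[CH:8]=[CH2:4])C[C@H]1OC=C3[C@H]1[C@@]2(C#N)CCC31OCCO1>>COc1cc2c([c:3]3c1OC[CH:8][CH2:4]3)C[C@H]1OC=C3[C@H]1[C@@]2(C#N)CCC31OCCO1`.

What is on the drawing: C3 is a carbon of the benzene ring with no hydrogen on it. One ring neighbour of C3 bears the allyloxy oxygen, and the other ring neighbour bears a methylene of the polycyclic framework. From the oxygen, the chain runs through a methylene to C8, which is double-bonded to the terminal methylene carbon C4. A methoxy group sits on the ring carbon next to the allyloxy carbon. The bond list is short: C4-C3 forms, C4-C8 falls to a single bond, and nothing breaks as drawn. In the product, C8 is the radical carbon, with one hydrogen.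

In kind, the step is an attack of an aryl radical on an allyl group that makes a six-membered ring.

The forecaster reasoned that the aryl radical would be very reactive with its unpaired electron in an in-plane orbital of high s character. It expected a strongly exothermic closure and an early transition state with a long forming bond. The forecaster reasoned that attack at an unsubstituted terminal carbon would be intrinsically favourable. It thought that the short tether through the ether oxygen would make the far end of the alkene harder to reach. The forecaster argued that freezing the rotations of the allyl chain would add to the free energy barrier. It judged that the ring constraint would govern the length of the forming bond.

Now the saddle point, where the calculation returns C4-C3 measuring 2.33 Å in the transition state, beside a C4-C8 length of 1.34 Å at the transition state. The forecast of 2.31 Å for C4-C3 was 0.02 Å too short. For comparison, the reactant shows a C4-C8 length of 1.32 Å at the path's start. The product shows C4-C3 at 1.52 Å at the product end of the path, with a C4-C8 separation of 1.48 Å at the product end.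

Next, the energies: barriers count from the reactant-side minimum, in gas-phase free energy (Grimme's treatment of low modes, 1 atm and 298 K). The neural network potential OrbMol v2 gave structures and energies.

This ring closure has a barrier of 7.4 kcal/mol. The blind guess of 8.0 kcal/mol for the barrier was 0.6 kcal/mol too high. For the overall balance of the step, the computation returns a reaction energy that comes to -36.2 kcal/mol from start to end of the path. The path began from a single starting conformer. The potential aims to copy ωB97M-V with def2-TZVPD.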